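In `O=[N+]([O-])c1cccc([CH2:9][C:3]Cl)c1>>O=[N+]([O-])c1cccc(/[CH:9]=[CH:3]/Cl)c1`, the bond to make is H9-C3 and the bond to break is H9-C9.

The step drawn here, read from left to right, is a 1,2-shift of hydrogen in a singlet carbene.

On the left stands a carbene: C3 carries a chlorine and a single bond to C9, and nothing else. C9 is a methylene carbon that holds H9, a second hydrogen and an aromatic ring. That ring is a benzene ring with a nitro group meta to the side chain. On the right stands a chloroalkene, a styrene whose side chain ends in a carbon bearing chlorine. Reactant and product are isomers, with no atom gained or lost. C9-C3 rises to a double bond. C3 now carries the chlorine, the former H9 and C9. C9, saturated on the left, is an alkene carbon on the right, with its second hydrogen, the ring and C3 around it. Across the double bond the ring and the chlorine stand trans as drawn, which puts H9 on the same side as the ring.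

The geometries come from B3LYP-D3(BJ)/def2-SVP and stay the same at both levels; by reaction energy is meant the difference between the reactant and the product, each at its lowest located minimum; all energies are electronic energies in the gas phase. This step's reaction energy is -63.2 kcal/mol at M06-2X/def2-TZVP and -60.0 kcal/mol at ωB97M-V/def2-TZVP: the reaction energy shifts by +3.2 kcal/mol. For this class (117 counted steps), the median shift is +2.5 kcal/mol and eight of ten fall between +1.8 kcal/mol and +3.1 kcal/mol; this step, one of those counted, lies over that span. For a further step of this class, the class's rule gives its reaction energy at ωB97M-V/def2-TZVP as the one at M06-2X/def2-TZVP plus 2.5 kcal/mol, give or take 0.7 kcal/mol, that span's farthest reach from its median; such a margin covers the move from one level to the other and says nothing of the error left at the second. For this step the rule yields -63.2 kcal/mol plus 2.5 kcal/mol, that is -60.7 kcal/mol; the value computed at ωB97M-V/def2-TZVP is -60.0 kcal/mol; 0.7 kcal/mol apart, inside the margin; a step beyond the span's end nearer the median can still lie inside the margin, which is the span's longer side.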